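`F[C:8](F)(F)[S@+:9]([CH2-:6])[CH2:2][CH3:5]`

What does replacing the trifluoromethyl group on S9 by a 4-acetylphenyl group do to the step that splits ethylene off from sulfur?

Only one group differs between the two structures: S9 carries a trifluoromethyl group in `[CH2-:6][S@+:9]([CH2:2][CH3:5])[C:8](F)(F)F` and a 4-acetylphenyl group in `[CH2-:6][S@@+:9]([CH2:2][CH3:5])[c:8]1ccc(C(C)=O)cc1`. The rest is shared, namely the methylene end C6 and the ethyl group made of C2 and C5, both bonded to S9. For the trifluoromethyl member the step is drawn as `F[C:8](F)(F)[S@+:9]([CH2-:6])[CH2:2][CH3:5]>>F[C:8](F)(F)[S:9][CH3:6].[CH2:2]=[CH2:5]`, and the 4-acetylphenyl member has the same reacting atoms. Read off the drawing, H5-C6 forms, H5-C5 breaks and C2-S9 breaks, and C2 and C5 leave as ethylene, `C=C`. The varied group is bonded through C8 to S9. S9 is an atom that loses a bond in this step.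

How high is the barrier with each group? The level is ωB97M-V/def2-TZVP//B3LYP-D3(BJ)/def2-SVP in the gas phase, the energies are given in electronic energy and a barrier is counted from the reactant at its lowest located minimum, unless something else is named. Across the pair, from the trifluoromethyl member to the 4-acetylphenyl member the barrier in electronic energy above the reactant at its lowest located minimum at ωB97M-V/def2-TZVP//B3LYP-D3(BJ)/def2-SVP in the gas phase goes down by 1.7 kcal/mol, from 21.9 kcal/mol to 20.2 kcal/mol.

What does each transition state look like? The charges are IAO charges and the bond orders are of Wiberg's kind, in the IAO basis, at B3LYP-D3(BJ)/def2-SVP. The varied group stands on S9. The bond to ask about next is C2-S9, the bond at that atom. How does it stand against H5-C5? At the transition state of the trifluoromethyl member, C2-S9 is further along than H5-C5, and at the transition state of the 4-acetylphenyl member, H5-C5 is less advanced than C2-S9. And how does it stand against H5-C6, the new bond to the methylene end? At the transition state of the trifluoromethyl member, H5-C6 is less advanced than C2-S9, and at the transition state of the 4-acetylphenyl member, H5-C6 is less advanced than C2-S9. How do the two bonds at H5 stand against each other? At the transition state of the trifluoromethyl member, H5-C5 and H5-C6 are about equally far along, and at the transition state of the 4-acetylphenyl member, H5-C5 and H5-C6 are about equally far along.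

Where on the path does the saddle point lie? The transition state is early in both members. How do the remaining features of the two transition states compare? The two members are about the same in the mean share of their change in bond order that the three forming and breaking bonds have made, the charge on H5, the charge on C5, the charge on C2, the charge on C6 and the synchronicity, all at the transition state. What charge sits on S9, the atom that carries the changed group? The charge on S9 at the transition state of the trifluoromethyl member, 0.44 e, is more negative than that at the transition state of the 4-acetylphenyl member, 0.51 e.

The step ends in the sulfides `CSC(F)(F)F` and `CSc1ccc(C(C)=O)cc1`, each beside ethylene. What does each member release on the way there? The reaction energy in electronic energy between the separate, relaxed molecules of the two sides at ωB97M-V/def2-TZVP//B3LYP-D3(BJ)/def2-SVP in the gas phase for the trifluoromethyl member, -27.7 kcal/mol, and that for the 4-acetylphenyl member, -27.6 kcal/mol, are about the same.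

A second pair of barriers closes the answer. The barrier in electronic energy above the reactant at its lowest located minimum at B3LYP-D3(BJ)/def2-SVP in the gas phase for the trifluoromethyl member, 13.3 kcal/mol, is higher than that for the 4-acetylphenyl member, 11.7 kcal/mol.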